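At the saddle point of `Br[c:4]1[cH:3][cH:6]o[cH:8]1.CC[C:9](C)=[S:2]>>CC[C@@:9]1(C)[C@H:6]2O[C@H:8]([C:4](Br)=[CH:3]2)[S:2]1`, the reacting atoms form a ring of six atoms: C6, C3, C4, C8, S2 and C9, in that sequence around the ring. The shape of this transition state is exo, with the ethyl group as the reference group. The five-membered ring of `Br[c:4]1[cH:3][cH:6]o[cH:8]1` holds one oxygen atom, bonded to C6 and C8; C3 and C4 complete that ring, and C4 bears the bromine. In `CC[C:9](C)=[S:2]`, C9 carries a methyl and an ethyl group and is joined to S2 by a double bond. Two bonds form, C6-C9 and C8-S2. C3-C4 rises to a double bond. C6-C3 and C4-C8 each drop to a single bond, and C9-S2 drops to a single bond as well. In `CC[C@:9]1(C)[S:2][C@@H:8]2O[C@H:6]1[CH:3]=[C:4]2Br`, C6 and C8 are the two bridgehead atoms, linked by three bridges: the oxygen atom, the pair C3 and C4, and the pair C9 and S2. The bromine stays on C4. The step drawn here, read from left to right, is a hetero-Diels-Alder reaction of a diene with a thiocarbonyl compound.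

The saddle point and the minima on both sides were optimised at B3LYP-D3(BJ)/def2-SVP in the gas phase. Every other level named here is a single point on those geometries. How high is the barrier to this ring of atoms, and how far does that number differ from level to level? What reaction energy belongs to each level? The level is B3LYP-D3(BJ)/def2-SVP in the gas phase, the energies are given in electronic energy and a barrier is counted from the separated molecules, unless something else is named.

The shifts come before the barriers, and two levels carry one. With B3LYP-D3(BJ)/def2-SVP as the reference, ωB97M-V/def2-TZVP//B3LYP-D3(BJ)/def2-SVP gives a barrier, counted from the separated molecules, that is 4.0 kcal/mol higher, in electronic energy in the gas phase. For the other of the two, with B3LYP-D3(BJ)/def2-SVP as the reference, ωB97X-D/def2-TZVP//B3LYP-D3(BJ)/def2-SVP gives a barrier, counted from the separated molecules, that is 7.4 kcal/mol higher, in electronic energy in the gas phase.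

The barriers themselves come next, starting from the geometry's own level and keeping the same sequence for the single points. Level after level on the same structures (the saddle point and the minima on both sides, from B3LYP-D3(BJ)/def2-SVP), the barrier in electronic energy above the separated molecules in the gas phase reads 8.6 kcal/mol at B3LYP-D3(BJ)/def2-SVP, 9.6 kcal/mol at M06-2X/6-31G(d), 12.6 kcal/mol at ωB97M-V/def2-TZVP and 16.0 kcal/mol at ωB97X-D/def2-TZVP.

Now the reaction energies, taken in the same sequence of levels. The geometry's own level assigns the step a -11.1 kcal/mol reaction energy at B3LYP-D3(BJ)/def2-SVP in the gas phase, in electronic energy, between the separate, relaxed molecules of the two sides. The first of the single points gives a -15.0 kcal/mol reaction energy at M06-2X/6-31G(d)//B3LYP-D3(BJ)/def2-SVP in the gas phase, in electronic energy, between the separate, relaxed molecules of the two sides. The next one assigns a -14.4 kcal/mol reaction energy at ωB97M-V/def2-TZVP//B3LYP-D3(BJ)/def2-SVP in the gas phase, in electronic energy, between the separate, relaxed molecules of the two sides. The remaining single point gives a -10.4 kcal/mol reaction energy at ωB97X-D/def2-TZVP//B3LYP-D3(BJ)/def2-SVP in the gas phase, in electronic energy, between the separate, relaxed molecules of the two sides.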